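`C/[N:3]=[C:7](\C(F)(F)F)[N:9]=[N+:4]=[N-:6]`

I start with what sits where. N3 carries a methyl group and is joined to C7 by a double bond. C7 carries the trifluoromethyl group and the azide, attached through N9. N6 stands at the far end of that azide, and N4 bears the positive formal charge beside it. Here is the reaction as drawn: `C/[N:3]=[C:7](\C(F)(F)F)[N:9]=[N+:4]=[N-:6]>>C[n:3]1[c:7](C(F)(F)F)[n:9][n:4][n:6]1`.

The step drawn here, read from left to right, is an azide-tetrazole ring closure.

The open chain holds no ring. The product has a five-membered ring. One bond forms, N3-N6, and none breaks.

What did the structures suggest before any calculation? The forecaster assumed that the arrangement across N3-C7 would need no prior isomerization. The barrier would then pay only for bending the azide and bringing N6 toward N3. The forecaster reasoned that the trifluoromethyl group on C7 would make N3 less nucleophilic and that the new bond would cost a little more. The methyl group on N3 should offset this slightly. The forecaster pictured N6 still distant from N3 at the transition state, beyond the length of the ring bond in the product.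

Now I go to the saddle point. How far apart are the two ends there? The optimised structure has N3-N6 measuring 2.17 Å at the transition state, against N3-N6 measuring 1.34 Å at the product end of the path. The blind forecast of 2.00 Å for N3-N6 at the transition state was 0.17 Å too short.

Next I want the electrons. The bond orders are of Wiberg's kind, in the IAO basis and the charges are IAO charges, at B3LYP-D3(BJ)/def2-SVP. The new bond shows an N3-N6 bond order of 0.35 at the transition state, beside a C7-N9 bond order of 1.15. The other two bonds on my list show an N3-C7 bond order of 1.75 and an N4-N6 bond order of 2.22. N3-N6 has covered 24% of the way to its product bond order.

Where does that place the structure on the path? The saddle point is early. Is there an intermediate on the way? The path has a single stage. One more check on the saddle itself: the structure has a single imaginary frequency of 281i cm-1.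

Now the energy. How high is the climb? The level is ωB97M-V/def2-TZVP//B3LYP-D3(BJ)/def2-SVP in the gas phase and the energies are given in electronic energy, unless something else is named; a barrier is counted from the minimum at the reactant end of the path. The calculation gives a barrier in electronic energy above the minimum at the reactant end of the path at ωB97M-V/def2-TZVP//B3LYP-D3(BJ)/def2-SVP in the gas phase that comes to 14.8 kcal/mol. The blind forecast of 18.0 kcal/mol for the barrier in electronic energy above the minimum at the reactant end of the path at ωB97M-V/def2-TZVP//B3LYP-D3(BJ)/def2-SVP in the gas phase was 3.2 kcal/mol too high.

Where does the step end? The ring closes with a reaction energy of -21.8 kcal/mol in electronic energy between the minima at the two ends of the path at ωB97M-V/def2-TZVP//B3LYP-D3(BJ)/def2-SVP in the gas phase.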